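`CCC(C)(C)[C:6]#[CH:1].Cl[B:5](Cl)[Cl:7]`

Take the bonds that have to be made and broken, C6-B5, C1-Cl7 and B5-Cl7, and read them from the drawing: `CCC(C)(C)[C:6]#[CH:1].Cl[B:5](Cl)[Cl:7]>>CCC(C)(C)/[C:6](=[CH:1]/[Cl:7])[B:5](Cl)Cl`. The step drawn here, read from left to right, is a haloboration of an alkyne, boron and the halogen adding to one side over four centres. Which of the three are new? C6-B5 and C1-Cl7 are new on the product side, and B5-Cl7 is gone.

What are the two molecules on the left? One is a terminal alkyne, `[CH:1]#[C:6]C(C)(C)CC`, with C6 and C1 joined by a triple bond. C1 is the end carbon and carries a hydrogen, and C6 carries a tertiary alkyl group of five carbons. The other is boron trichloride, `Cl[B:5](Cl)[Cl:7]`, in which you will find the boron labelled B5 and one of its three chlorines labelled Cl7.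

And on the right? You have one molecule, `CCC(C)(C)/[C:6](=[CH:1]/[Cl:7])[B:5](Cl)Cl`, a substituted alkene in which C6-C1 is a double bond. Where did the two new partners of the alkyne land? B5, now with two chlorines, is on C6, the inner carbon, and Cl7 is on the end carbon C1. How do they stand across the double bond? As drawn, B5 and Cl7 lie on the same side, with the alkyl group on C6 opposite Cl7. Is anything charged? Every atom on both sides is drawn neutral.

The class is one in which two molecules become one; the geometries, the harmonic frequencies and the energies all come from one level, B3LYP-D3(BJ)/def2-SVP in the gas phase; the two reaction energies told here are taken between the separate, relaxed molecules of the two sides, as the product side's energy less the reactant side's. The electronic reaction energy of this step, -18.7 kcal/mol, becomes -16.0 kcal/mol with zero-point energy: the correction amounts to +2.7 kcal/mol. Zero-point energy is what vibrations hold even at absolute zero; where two molecules join, part of their translation and rotation turns into new vibrations, which add to the product side's zero-point energy. Across all classes, over 22,029 computed steps in which two molecules become one (none larger than 28 non-hydrogen atoms), the corrections have their median at +4.5 kcal/mol; +3.4 kcal/mol to +5.6 kcal/mol holds four in five; for a similar step of a class not counted here: add 4.5 kcal/mol to its electronic reaction energy; margin 1.1 kcal/mol. That margin comes from the classes counted, most of them cycloadditions, and holds less often outside them. In this class by itself 62 steps are counted: a median correction of +2.7 kcal/mol, with four in five from +2.4 kcal/mol to +3.1 kcal/mol; the step told here stands inside that range. On a further step of the class the estimate of the reaction energy with zero-point energy is its electronic reaction energy plus 2.7 kcal/mol, give or take 0.4 kcal/mol, as far as that range reaches from the median; neither margin says how accurate a reaction energy is at this level: each measures the spread of the correction. Here the rule by the count of molecules yields -14.2 kcal/mol and the calculation -16.0 kcal/mol: a gap of 1.8 kcal/mol, outside that rule's margin of 1.1 kcal/mol. The class's rule on this step: -18.7 kcal/mol plus 2.7 kcal/mol gives -16.0 kcal/mol, which is the computed value to the tenth; on this step the class's rule is the closer of the two.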